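In `C[N-:8][N+:4]#[C:6]C(F)(F)F` a trifluoromethyl group sits on C6 and a methyl group on N8, with N4 between those two atoms, a formal negative charge on N8 and a formal positive charge on N4. In `CCO[C:2]#[CH:9]` an ethoxy group sits on C2 through its oxygen, and C9, the other end of the triple bond, carries one hydrogen. The product side is `CCO[c:2]1[n:8](C)[n:4][c:6](C(F)(F)F)[cH:9]1`. The step drawn here, read from left to right, is a 1,3-dipolar cycloaddition of a nitrile imine to an alkyne. The nitrile imine offers its two end atoms, N8 and C6, and the alkyne offers both carbons of its triple bond. Two bonds are new on the product side. C6-C9 forms between the carbon with the trifluoromethyl group and the carbon with the hydrogen. N8-C2 forms between the nitrogen with the methyl group and the carbon with the ethoxy group. No bond breaks, and no atom leaves. The triple bonds C6-N4 and C9-C2 of the two reactants are ring bonds in the product, a pyrazole with a five-membered ring and no formal charges. The ethoxy and methyl groups stand on neighbouring ring atoms, and C9 lies between the carbons that bear the ethoxy and trifluoromethyl groups. Both levels are run on one set of geometries, from B3LYP-D3(BJ)/def2-SVP; all energies are electronic energies in the gas phase; a reaction energy is the difference between the separate, relaxed molecules of the two sides. From B3LYP-D3(BJ)/def2-SVP to B3LYP-D3(BJ)/def2-TZVP this step's reaction energy goes from -124.3 kcal/mol to -114.8 kcal/mol; that is a shift of +9.5 kcal/mol. In this class, with 384 steps counted, the shift has a median of +8.7 kcal/mol, eight of ten from +7.9 kcal/mol to +10.2 kcal/mol; this step, one of those counted, lies inside that span. For a further step of this class, the reaction energy at B3LYP-D3(BJ)/def2-TZVP is estimated as the one at B3LYP-D3(BJ)/def2-SVP plus 8.7 kcal/mol, allowing 1.5 kcal/mol, that span's farthest reach from its median; what the margin covers is the shift's spread among the counted steps, not the error of either level. On this step: -124.3 kcal/mol plus 8.7 kcal/mol gives -115.6 kcal/mol; the calculation at B3LYP-D3(BJ)/def2-TZVP has -114.8 kcal/mol; the difference, 0.8 kcal/mol, is inside the margin.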